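`c12c([c:6]([C:4]([N:3]([CH3:1])[C@H:5](C)c3ccc(F)cc3)=[O:7])[cH:2]n2CC)cccc1`

On the carbonyl carbon C4 sit the oxygen O7 and the indole carbon C6; on N3 sit the methyl carbon C1 and the benzylic carbon C5, which bears a methyl group and a fluorophenyl ring. The molecule is `c12c([c:6]([C:4]([N:3]([CH3:1])[C@H:5](C)c3ccc(F)cc3)=[O:7])[cH:2]n2CC)cccc1`. The bond that turns is C4-N3. The step is a rotation about the carbon-nitrogen bond of a tertiary amide. The indole nitrogen carries an ethyl group and is bonded to C2, the neighbour of C6. Both geometries and energies were taken from the neural network potential OrbMol v2.

The forecast was made blind: it saw the structures, the kind of step and a remark on the starting form, and no number. The forecaster took C4-N3 as a partial double bond, held by the nitrogen lone pair delocalising into the carbonyl, and reasoned that rotation broke this overlap, leaving the lone pair roughly perpendicular to the carbonyl π system at the saddle and the nitrogen somewhat pyramidal. It judged that the electron-rich indole pushed density through C2 and C6 into the carbonyl, competing with N3 in the starting form and, unopposed at the saddle, stabilising the electron-hungry carbonyl there. It saw the branched benzylic group at C5 crowding the planar form. With C1 beside O7 and C5 facing the indole, near the hydrogen on C2 and the peri hydrogen of the benzo ring, strain twisted the ring out of the amide plane and raised the starting energy, and the saddle relieved that strain. The gas phase also removed the stabilisation that a polar planar form receives from its surroundings. It therefore placed the barrier somewhat below that of a simple dialkyl amide and took the lost overlap to bring C4-N3 toward a single bond at the saddle.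

Barriers start from the starting minimum, in gas-phase electronic energy. The computation gives a climb of 7.4 kcal/mol to the saddle point. The barrier rests on one initial conformer. The forecast of 14.0 kcal/mol for the barrier proved 6.6 kcal/mol too high. End minus start is 0.9 kcal/mol, too little to call one the lower. The side of O7 is held by C1 in the first minimum and by C5 in the second minimum. The torsion O7-C4-N3-C1 goes from about 0° through 76° at the transition state to about 155°, and the torsion O7-C4-N3-C5 moves from about -140° in the first minimum to -55° in the transition structure and to about -10° in the second minimum. At the transition state both groups on N3 lean toward O7, one on each face of the carbonyl plane. Just one of the two paths over the top was followed. C4-N3 goes from 1.39 Å in the first minimum to 1.44 Å in the transition state and to 1.37 Å in the second minimum. The guess of 1.45 Å for the axis at the saddle point proved 0.01 Å too long. The sum of the three bond angles at N3 goes from 350° in the first minimum to about 340° at the saddle and to 358° in the second minimum. C4-O7 is 1.22 Å in the first minimum, 1.21 Å in the transition state and 1.22 Å in the second minimum, and C4-C6 is 1.48 Å in the first minimum, 1.45 Å at the saddle point and 1.48 Å in the second minimum. C6-C4 turns as well on the way; at the saddle point the departure from flat about C6-C4 comes to about 10°; it is about 50° in the first minimum and about 35° in the second minimum. OrbMol v2 imitates ωB97M-V with def2-TZVPD.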